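`[CH2:9]=[S+:6][O-:4].C[C:2](C)=[CH:3]C(F)(F)F>>C[C:2]1(C)[CH2:9][S:6][O:4][C@H:3]1C(F)(F)F`

`[CH2:9]=[S+:6][O-:4].C[C:2](C)=[CH:3]C(F)F>>C[C:2]1(C)[CH2:9][S:6][O:4][C@H:3]1C(F)F`

The two reactions drawn here belong to one class: read from left to right, each is a 1,3-dipolar cycloaddition of a sulfine (a thiocarbonyl oxide) to an alkene.

The trifluoromethyl member and the difluoromethyl member start from the same sulfine, `[CH2:9]=[S+:6][O-:4]`, a chain of three atoms in which the methylene carbon C9 is double-bonded to S6, S6 carries the formal positive charge and O4 the formal negative charge. The two alkenes share one frame as well: C2 carries two methyl groups, C3 carries one hydrogen and the varied group, and a double bond joins C2 and C3. In each reaction two bonds form, C9-C2 and O4-C3, and no bond breaks as drawn. C9-S6 drops to a single bond, and C2-C3 drops to a single bond. The one change lies in the group on C3: the trifluoromethyl member has a trifluoromethyl group there, `C[C:2](C)=[CH:3]C(F)(F)F`, whose carbon bears three fluorines, and the difluoromethyl member has a difluoromethyl group, `C[C:2](C)=[CH:3]C(F)F`, whose carbon bears two fluorines and one hydrogen. This group sits directly on C3, an atom of the new bond O4-C3, and next to C2. Each product, `C[C:2]1(C)[CH2:9][S:6][O:4][C@H:3]1C(F)(F)F` for the trifluoromethyl member and `C[C:2]1(C)[CH2:9][S:6][O:4][C@H:3]1C(F)F` for the difluoromethyl member, is an uncharged saturated ring of five atoms, running C2, C9, S6, O4, C3, with the two methyl groups on C2 and the fluorinated group on C3.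

At 1.0 kcal/mol or less a gap counts as too close to call; the zero of both barriers is the separated molecules; the geometries come from B3LYP-D3(BJ)/def2-SVP for both levels; the barriers are told in electronic energy, in the gas phase. At M06-2X/def2-TZVP the barrier is 24.1 kcal/mol for the trifluoromethyl member and 22.3 kcal/mol for the difluoromethyl member: the difluoromethyl member has the lower one, by 1.8 kcal/mol. The trifluoromethyl member comes to a barrier of 24.6 kcal/mol at ωB97M-V/def2-TZVP, the difluoromethyl member to one of 23.0 kcal/mol; the difluoromethyl member's is the lower by 1.6 kcal/mol. Between M06-2X/def2-TZVP and ωB97M-V/def2-TZVP the two barriers move by +0.5 kcal/mol (the trifluoromethyl member) and +0.7 kcal/mol (the difluoromethyl member); the gap between the two, counted as the difluoromethyl member's barrier less the trifluoromethyl member's, changes from -1.8 kcal/mol to -1.6 kcal/mol, by 0.2 kcal/mol. For the 481 pairs counted in this class, which 378 reactions make up, the median size of a barrier's move is 0.3 kcal/mol, that of a gap's move 0.2 kcal/mol; 0.4 kcal/mol or less holds for eight of ten gaps; of the 337 pairs whose gap is called at M06-2X/def2-TZVP, the order is kept at ωB97M-V/def2-TZVP by 320, turned round by none and too close to call for 17; this pair is one of those counted. Turning to a further pair of the class, the gap at ωB97M-V/def2-TZVP is usually found within 0.4 kcal/mol of the gap at M06-2X/def2-TZVP; against a gap's 0.2 kcal/mol, a barrier's own median move is 0.3 kcal/mol: more, but not twice as much; the 0.4 kcal/mol comes from the spread of the gaps' moves and holds nothing of the error of either level. The gap of this pair moves by 0.2 kcal/mol, which lies within the 0.4 kcal/mol of eight in ten; and the order stands: the lower barrier is the difluoromethyl member's at M06-2X/def2-TZVP and at ωB97M-V/def2-TZVP.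

How often such an estimate holds was counted on some computed cases of the class; for further cases it may hold less often.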